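`COC(=O)[C:1]#[N+:6][S-:4].C1CC[C:7](=[O:9])C1`

C1-C7 and S4-O9 are the two bonds I have to make in `COC(=O)[C:1]#[N+:6][S-:4].C1CC[C:7](=[O:9])C1>>COC(=O)[C:1]1=[N:6][S:4][O:9][C:7]12CCCC2`. No bond breaks outright. C7-O9 drops to a single bond, and the triple bond C1-N6 becomes a double bond. As drawn, from left to right, this step is a 1,3-dipolar cycloaddition of a nitrile sulfide to a carbonyl group. This way round is one of two ways in which these two partners could add; calculation alone does not settle which way such partners take in an experiment. I sort out who is who: partner A is `COC(=O)[C:1]#[N+:6][S-:4]`, which bears C1, S4 and N6, and partner B is `[O:9]=[C:7]1CCCC1`, which bears C7 and O9. The ester group sits on C1. Partner A carries a plus charge on N6 and a minus charge on S4, and the product carries neither. Partner B is a five-membered ring with a carbonyl group. C7 is its carbonyl carbon. The product carries two five-membered rings that share one carbon. That shared carbon is C7. I write the new ring out atom by atom: C1, N6, S4, O9, C7, and back to C1. N6 and S4 stay bonded to each other throughout.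

Now the open questions. Does the path pass through an intermediate? How long are the new bonds at the saddle point? Which partner gives up charge? What does the bending cost?

I take the path itself. The path runs in one stage. The saddle point has a single imaginary frequency of 433i cm-1 and 2.00 Å for C1-C7 and 2.46 Å for S4-O9 at the transition state. For comparison I take C1-C7 measuring 1.53 Å at the product end of the path, with S4-O9 measuring 1.70 Å.

How far has each bond come? For that, the charges are IAO charges and the bond orders are of Wiberg's kind, in the IAO basis, at B3LYP-D3(BJ)/def2-SVP. C1-C7 stands at 43% of its change in bond order at the transition state, and S4-O9 stands at 30% of its change in bond order. The bond order of S4-O9 at the transition state, 0.26, is smaller than that of C1-C7, 0.42. The two bonds drawn as multiple show a C1-N6 bond order of 1.98 at the transition state and a C7-O9 bond order of 1.53. The two forming bonds have made 37% of their change in bond order on average, and the transition state is early.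

Now the charge. Partner A has given up 0.16 e of charge at the transition state, and partner B has taken up 0.16 e of charge at the transition state.

How high is the climb? Here unless something else is named, barriers are counted from the separated molecules and given in free energy (low modes after Grimme, 1 M), in the gas phase, at ωB97M-V/def2-TZVP//B3LYP-D3(BJ)/def2-SVP. The calculation gives a barrier of 34.2 kcal/mol above the separated molecules, in free energy (low modes after Grimme, 1 M) at ωB97M-V/def2-TZVP//B3LYP-D3(BJ)/def2-SVP in the gas phase.

What does it cost to bend each partner into shape? The 22.2 kcal/mol of electronic energy to distort partner A, the 16.1 kcal/mol of electronic energy to distort partner B and the electronic interaction energy of -20.8 kcal/mol between them add up to the barrier of 17.5 kcal/mol in electronic energy above the separated molecules at B3LYP-D3(BJ)/def2-SVP in the gas phase.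

Where does the step end? In the calculation I land on a reaction energy that comes to -14.6 kcal/mol between the separate, relaxed molecules of the two sides, in free energy (low modes after Grimme, 1 M) at ωB97M-V/def2-TZVP//B3LYP-D3(BJ)/def2-SVP in the gas phase.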